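Seeing `COC(=O)[N-:2][N+:5](C)=[CH2:7].c1cc(C[C:4]#[CH:3])co1>>COC(=O)[N:2]1[N:5](C)[CH2:7][CH:3]=[C:4]1Cc1ccoc1`, the forecaster reasoned that the two ends of the left-hand molecule differed considerably in character.

The step drawn here, read from left to right, is a 1,3-dipolar cycloaddition of an azomethine imine to an alkyne.

Partner A is `[CH2:7]=[N+:5](C)[N-:2]C(=O)OC`, which bears N2, N5 and C7, and partner B is `[CH:3]#[C:4]Cc1ccoc1`, which bears C3 and C4. N2 carries the methoxycarbonyl group, and N5 carries a methyl group as well as C7. C3 bears only hydrogen, while C4 carries the furan ring through a methylene link. C7-C3 and N2-C4 form, C7-N5 drops to a single bond, and the triple bond C3-C4 becomes a double bond. The product holds a five-membered ring.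

What would the forecaster make of the two new bonds? It reasoned that C7 was the more open end of partner A, and mistook it for the more nucleophilic end, which in an azomethine imine is the terminal nitrogen, N2. On the forecaster's premise, C7 would attack the terminal carbon C3, and N2 would bond to the substituted carbon C4. The forecaster expected an unequal saddle point, with C7-C3 the shorter bond and N2-C4 the longer one.

And the barrier? The forecaster argued that the methoxycarbonyl group would spread the negative charge on N2. That should deactivate partner A and raise the barrier.

And the look of the transition state? The forecaster concluded that it would be central, with a stable ring to gain.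

Now to the calculation. Does one saddle point link the two ends of the path? The path has a single stage, and its saddle point has a single imaginary frequency of 349i cm-1. The motion is shared out between the forming bonds: C7-C3 makes up 76% of the stretching of the two forming bonds in the imaginary mode, and N2-C4 makes up 24% of the stretching of the two forming bonds in the imaginary mode.

How long are the forming bonds at this point? The optimised structure has C7-C3 at 2.25 Å at the transition state. The forecast of 2.20 Å for C7-C3 was 0.05 Å too short, which counts as a hit. For the carbon-nitrogen contact, the same structure has N2-C4 at 2.36 Å. The forecast of 2.55 Å for N2-C4 was 0.19 Å too long. Once the ring is closed, the calculation has C7-C3 at 1.51 Å at the product end of the path and N2-C4 at 1.42 Å.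

How much of the change has happened at the saddle point? The bond orders are of Wiberg's kind, in the IAO basis and the charges are IAO charges, at B3LYP-D3(BJ)/def2-SVP. The forming bonds show a bond order of 0.30 for C7-C3 at the transition state and a bond order of 0.20 for N2-C4. The other two bonds that change show a bond order of 1.44 for C7-N5 and a bond order of 2.56 for C3-C4. C7-C3 has covered 29% of the way to its product bond order, and N2-C4 has covered 19% of the way to its product bond order. On average the two forming bonds stand at 24% of their change in bond order, with a synchronicity of 0.80 at the transition state. The blind forecast that the transition state would be central does not hold: this is an early transition state.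

Which pair of frontier orbitals lies closer? Partner A has the HOMO of partner A at -6.1 eV at B3LYP-D3(BJ)/def2-SVP and the LUMO of partner A at -1.7 eV at B3LYP-D3(BJ)/def2-SVP. Partner B has the HOMO of partner B at -6.4 eV at B3LYP-D3(BJ)/def2-SVP and the LUMO of partner B at 0.1 eV at B3LYP-D3(BJ)/def2-SVP. The gap from the HOMO of partner A to the LUMO of partner B at B3LYP-D3(BJ)/def2-SVP, 6.2 eV, is larger than the gap from the HOMO of partner B to the LUMO of partner A at B3LYP-D3(BJ)/def2-SVP, 4.7 eV.

What does it cost to reach the saddle point? What follows is electronic energy with zero-point energy at ωB97X-D/def2-TZVP on geometries from B3LYP-D3(BJ)/def2-SVP in the gas phase, with each barrier counted from the complex of the two partners, wherever nothing else is named. Reaching this shape costs each partner energy. The electronic distortion energy of partner A at B3LYP-D3(BJ)/def2-SVP in the gas phase, 13.2 kcal/mol, is larger than that of partner B, 7.7 kcal/mol. The calculation also finds an electronic interaction energy of -21.6 kcal/mol between the two distorted partners at the transition state at B3LYP-D3(BJ)/def2-SVP in the gas phase. Past the saddle point comes a -59.8 kcal/mol reaction energy between the minima at the two ends of the path, in electronic energy with zero-point energy at ωB97X-D/def2-TZVP//B3LYP-D3(BJ)/def2-SVP in the gas phase.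

How high is the barrier, then? With the saddle point and the minima on both sides kept as optimised at B3LYP-D3(BJ)/def2-SVP, the barrier in electronic energy with zero-point energy above the complex of the two partners in the gas phase comes to 8.5 kcal/mol at B3LYP-D3(BJ)/def2-SVP, 10.2 kcal/mol at M06-2X/6-31G(d), 6.9 kcal/mol at PBE0-D3(BJ)/def2-SVP, 12.3 kcal/mol at ωB97X-D/6-311+G(d,p) and 12.9 kcal/mol at ωB97X-D/def2-TZVP. The blind forecast of 18.0 kcal/mol for the barrier in electronic energy with zero-point energy above the complex of the two partners at ωB97X-D/def2-TZVP//B3LYP-D3(BJ)/def2-SVP in the gas phase was 5.1 kcal/mol too high.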